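`C/[N+:2]([CH2-:4])=[CH:6]\C.C1CC1[C:3]#[CH:9]>>C[N:2]1[CH2:4][CH:9]=[C:3](C2CC2)[C@@H:6]1C`

`C=C/[CH:6]=[N+:2](\C)[CH2-:4].C1CC1[C:3]#[CH:9]>>C=C[C@@H:6]1[N:2](C)[CH2:4][CH:9]=[C:3]1C1CC1`

The two reactions shown share their class: either one, taken from left to right as drawn, is a 1,3-dipolar cycloaddition of an azomethine ylide to an alkyne.

The methyl member and the vinyl member share one partner on the left-hand side, a terminal alkyne in which C3 carries a cyclopropyl group and C9 carries a hydrogen, and they share the ylide core in which N2 is joined to C4 and C6. On the left-hand side of each reaction stand two separate molecules: the ylide, with a formal positive charge on N2, a formal negative charge on C4 and the double bond C6-N2, and the alkyne, with its triple bond C3-C9. On the right-hand side stands one neutral molecule containing a five-membered ring of N2, C4, C9, C3 and C6. Two bonds are new there, C6-C3 and C4-C9. C6-N2 drops to a single bond, and C3-C9 is drawn as a double bond within the ring. The one group that is changed stands on C6: a methyl group in the methyl member, a vinyl group in the vinyl member. On the left-hand side it sits directly on C6, an atom of the double bond to N2. On the right-hand side it sits on that same atom, now a saturated ring carbon bonded to N2 and C3, and thus directly on one end of the new bond C6-C3.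

The four numbers rest on the structures optimised in the gas phase; two reaction energies within 1.0 kcal/mol of each other are too close to call; otherwise the more negative one is named as the lower; both reaction energies are defined alike: the difference between the separate, relaxed molecules of the two sides, with the left-hand side subtracted; only the medium changes; the reaction energies stay electronic and at B3LYP-D3(BJ)/def2-SVP. In the gas phase, -88.6 kcal/mol is computed as the reaction energy of the methyl member, -77.4 kcal/mol as that of the vinyl member: a difference of 11.2 kcal/mol, and the methyl member lies lower. Taken in a conductor-like polarizable continuum model of toluene, the reaction energy is -86.4 kcal/mol in the methyl member's case and -74.6 kcal/mol in the vinyl member's: the methyl member is lower in reaction energy by 11.8 kcal/mol. The vinyl member's reaction energy less the methyl member's equals the energy of an exchange on paper, in which the vinyl member's reaction runs forwards and the methyl member's backwards. Putting the conductor-like model of toluene in place of the gas phase shifts the methyl member's reaction energy by +2.2 kcal/mol and the vinyl member's by +2.8 kcal/mol; the difference reads +11.2 kcal/mol in the gas phase and +11.8 kcal/mol in the conductor-like model of toluene and so changes by 0.6 kcal/mol. Within the class (545 counted pairs from 374 reactions), this change of medium shifts a reaction energy by 2.3 kcal/mol and the difference within a pair by 0.4 kcal/mol, median sizes; in eight pairs out of ten the difference changes by at most 0.8 kcal/mol; ranking is possible in the gas phase for 468 pairs: in the conductor-like model of toluene the ranking comes out the same in 462, opposite in none, too close to call in 6; that count includes this pair. If a further pair from the class is to be judged, take the difference in the conductor-like model of toluene to be its value in the gas phase: within 0.8 kcal/mol of that value eight times out of ten; of the 468 ranked pairs the ranking survives in 462; the 0.4 kcal/mol of a difference compares with 2.3 kcal/mol for a reaction energy on its own: at least double; what is measured is the change of medium, not the error of the continuum model. The rule, applied to this pair, misses by 0.6 kcal/mol, within the 0.8 kcal/mol allowed; the ranking is the same both times: the methyl member lies lower in the gas phase and in the conductor-like model of toluene.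

How often such an estimate holds was counted on some computed cases of the class; for further cases it may hold less often.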